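`C/[CH:7]=[CH:5]/[CH:3]=[CH2:9].c1cc(C[CH:8]=[O:6])ccn1`

Notes to self, starting from the drawing. The methyl group sits on C7, which is one end of the diene, and the other end, C9, is a bare methylene. C5 and C3 between them carry only hydrogen. On the aldehyde, C8 bears one hydrogen and a methylene link to the pyridine ring, and O6 is the carbonyl oxygen.

The step as drawn: `C/[CH:7]=[CH:5]/[CH:3]=[CH2:9].c1cc(C[CH:8]=[O:6])ccn1>>C[C@H:7]1[CH:5]=[CH:3][CH2:9][C@@H:8](Cc2ccncc2)[O:6]1`.

The step drawn here, read from left to right, is a hetero-Diels-Alder reaction of a diene with a heterodienophile.

Reading the two sides: C9-C8 forms, and C7-O6 forms. C8-O6 drops to a single bond. C3-C5 rises to a double bond. C9-C3 drops to a single bond, and C5-C7 drops to a single bond as well. The product ring has six atoms, one of them oxygen.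

How hard should this be? The forecaster reasoned that the methylene spacer insulates the carbonyl from the pyridine ring. The forecaster judged this an unactivated aldehyde meeting an unactivated diene. It expected the strong carbonyl pi bond to be poorly matched in orbital energy with the diene. The forecaster reasoned that this carbonyl partner should be harder to engage than an all-carbon one. For the reaction energy the forecaster reasoned that two pi bonds are traded for two sigma bonds. It expected a downhill step that should release less than an all-carbon cycloaddition would.

Now the calculation. Energies are given in electronic energy at ωB97M-V/def2-TZVP//B3LYP-D3(BJ)/def2-SVP in the gas phase and a barrier is counted from the separated molecules, unless something else is named. The saddle point, the endo one, comes out with a barrier of 19.8 kcal/mol in electronic energy above the separated molecules at ωB97M-V/def2-TZVP//B3LYP-D3(BJ)/def2-SVP in the gas phase. The blind forecast of 29.0 kcal/mol for the barrier in electronic energy above the separated molecules at ωB97M-V/def2-TZVP//B3LYP-D3(BJ)/def2-SVP in the gas phase proved 9.2 kcal/mol too high.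

That is the bare number, so next I go through the other kinds of energy, one at a time. Zero-point energy is the first stop: going from electronic energy to electronic energy with zero-point energy at B3LYP-D3(BJ)/def2-SVP in the gas phase raises the barrier, counted from the separated molecules, by 2.5 kcal/mol. The enthalpy of activation is the heat content of the saddle point minus that of the separated molecules, which means electronic energy plus zero-point energy, thermal energy and the pressure-volume term. For this step the calculation has a barrier of 21.2 kcal/mol in enthalpy above the separated molecules at ωB97M-V/def2-TZVP//B3LYP-D3(BJ)/def2-SVP in the gas phase.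

Free energy is the next stop. Going from electronic energy to free energy (harmonic, 1 atm) at B3LYP-D3(BJ)/def2-SVP in the gas phase raises the barrier, counted from the separated molecules, by 16.6 kcal/mol. The step then stands at a barrier of 36.4 kcal/mol in free energy (harmonic, 1 atm) above the separated molecules at ωB97M-V/def2-TZVP//B3LYP-D3(BJ)/def2-SVP in the gas phase. Treating the low modes separately yields a barrier of 36.8 kcal/mol in free energy (low modes after Grimme, 1 atm) above the separated molecules at ωB97M-V/def2-TZVP//B3LYP-D3(BJ)/def2-SVP in the gas phase. The last switch is the standard state. The harmonic treatment there has a barrier of 34.5 kcal/mol in free energy (harmonic, 1 M) above the separated molecules at ωB97M-V/def2-TZVP//B3LYP-D3(BJ)/def2-SVP in the gas phase. The low-mode treatment there has a barrier of 34.9 kcal/mol in free energy (low modes after Grimme, 1 M) above the separated molecules at ωB97M-V/def2-TZVP//B3LYP-D3(BJ)/def2-SVP in the gas phase.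

Where does the step lead? It ends with a reaction energy that comes to -22.1 kcal/mol in electronic energy between the minima at the two ends of the path at ωB97M-V/def2-TZVP//B3LYP-D3(BJ)/def2-SVP in the gas phase. It also has a reaction energy that comes to -19.0 kcal/mol in electronic energy between the minima at the two ends of the path at B3LYP-D3(BJ)/def2-SVP in the gas phase. It shows a reaction energy that comes to -30.7 kcal/mol in electronic energy between the separate, relaxed molecules of the two sides at ωB97M-V/def2-TZVP//B3LYP-D3(BJ)/def2-SVP in the gas phase. The blind forecast of -19.0 kcal/mol for the reaction energy in electronic energy between the separate, relaxed molecules of the two sides at ωB97M-V/def2-TZVP//B3LYP-D3(BJ)/def2-SVP in the gas phase proved 11.7 kcal/mol too high.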